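`C=[CH:5][C@@H:2](O)[CH2:7][N:4](C)C`

Student: If I see only the drawn structures of this fragmentation, how high a barrier and what kind of transition state does that give me, and how does it compare with the calculation?

The forecaster's first thought was that the four reacting atoms would have to close a small ring at the transition state. The forecaster reasoned that such a four-centre arrangement would give poor orbital overlap, so it expected a costly step. Some relief was expected from the substituents. The forecaster thought the hydroxyl group on C2 would support the developing enol, and that the nitrogen lone pair would make N4 a good nucleophile toward C5. Against this, the forecaster argued that the nitrogen would have to leave a saturated carbon with nothing to activate its departure, and that the carbon-carbon bond to be broken should be a strong one. Weighing these, it reasoned toward its value for the barrier, with no help expected from the medium. For the geometry, the forecaster pictured the nitrogen simply swapping partners inside the ring. Both bonds to nitrogen should then be stretched partial bonds, with the incoming one expected to be somewhat the longer of the two. The forecaster concluded that the two distances would be of like size, so it expected a central transition state.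

Now let us read the structures ourselves. The reactant is `C=[CH:5][C@@H:2](O)[CH2:7][N:4](C)C`. In it N4 is bonded to the methylene carbon C7, C7 to the carbinol carbon C2, and C2 to the vinyl carbon C5. The products are `O[CH:2]=[CH2:7]` and `C=[CH:5][N:4](C)C`. Setting the two sides next to each other, N4-C5 forms, while C2-C5 breaks and C7-N4 breaks. C2-C7 rises to a double bond. At the transition state the reacting atoms form a ring of four atoms.

The RGD1 data set reports no path followed from this saddle point at a DFT level; it assigned the saddle point to this reaction with a trained classifier. The saddle point and the energies are the set's: electronic energies at B3LYP-D3/TZVP in the gas phase, each side as the set optimised it, each molecule on its own. Ours, at B3LYP-D3(BJ)/def2-SVP on the set's geometries, are the bond orders (Wiberg, IAO basis) and the IAO charges.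

Take the new bond to nitrogen to begin with. The optimised saddle point has N4-C5 at 1.52 Å at the transition state, and the forecast of 2.15 Å for N4-C5 came out 0.63 Å too long. Next to it in the ring stands the old bond to nitrogen, found as C7-N4 at 1.62 Å. The forecast of 2.05 Å for C7-N4 came out 0.43 Å too long. The remaining carbon-carbon bond of the ring appears as C2-C5 at 2.20 Å.

Lengths are one measure, bond orders another. On how far each bond to nitrogen has changed: N4-C5 stands at 75% of its change in bond order, and C7-N4 stands at 24% of its change in bond order. For the carbon-carbon bond, C2-C5 stands at 66% of its change in bond order. Over the whole set, on average the three forming and breaking bonds stand at 55% of their change in bond order. As to where the saddle point lies between the two sides, the blind forecast that the transition state would be central holds: this is a central transition state.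

That leaves the energies. For the whole step the calculation gives a reaction energy that comes to 13.2 kcal/mol. For the way back there is a reverse barrier of 66.3 kcal/mol above the separate products. In the forward direction the saddle point stands at a barrier above the reactant that comes to 79.5 kcal/mol, and the blind forecast of 52.0 kcal/mol for the barrier came out 27.5 kcal/mol too low.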